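Two bonds have to be made in `c1csc([C:6]#[N+:8][O-:7])c1.FC(F)(F)[N:3]=[CH2:1]>>FC(F)(F)[N:3]1[C:6](c2cccs2)=[N:8][O:7][CH2:1]1`: C6-N3 and O7-C1. I read the left side. C6 carries the thiophene ring and is joined to N8. C6-N8 is a triple bond on the left and a double bond on the right. N8 carries a formal positive charge and O7 a formal negative one. In the other molecule, N3 carries the trifluoromethyl group and is double-bonded to the methylene end, C1. N3-C1 drops to a single bond. I count the new ring in the product: C1, N3, C6, N8 and O7, five atoms. The step drawn here, read from left to right, is a 1,3-dipolar cycloaddition of a nitrile oxide to an imine.

I have one saddle point for this step. It and the minima on both sides were optimised at B3LYP-D3(BJ)/def2-SVP. At that saddle point the reacting atoms form a ring of five atoms. Every other level is a single point on those same structures. What is open? How far does the barrier differ from level to level? Which way does each change of level take it? And how large is the reaction energy at each level?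

I fix my setting now. The setting, unless another is named: electronic energy, B3LYP-D3(BJ)/def2-SVP, the gas phase, with a barrier measured from the separated molecules.

I take one change at a time, and I begin by switching off the dispersion term. At B3LYP-D3(BJ)/def2-SVP, in electronic energy, the D3(BJ) dispersion term lowers the barrier, counted from the separated molecules, by 7.0 kcal/mol. Now I keep the functional and change the basis set. From B3LYP-D3(BJ)/def2-SVP to B3LYP-D3(BJ)/def2-TZVP//B3LYP-D3(BJ)/def2-SVP the barrier, counted from the separated molecules, rises by 3.0 kcal/mol; both barriers are in electronic energy in the gas phase. Next I keep the basis set of the optimisation and change the functional. From B3LYP-D3(BJ)/def2-SVP to PBE0-D3(BJ)/def2-SVP//B3LYP-D3(BJ)/def2-SVP the barrier, counted from the separated molecules, moves by 0.5 kcal/mol: the two values count as about the same; both barriers are in electronic energy in the gas phase. Last comes a level that differs in functional and basis set alike. From B3LYP-D3(BJ)/def2-SVP to ωB97X-D/6-311+G(d,p)//B3LYP-D3(BJ)/def2-SVP the barrier, counted from the separated molecules, rises by 4.6 kcal/mol; both barriers are in electronic energy in the gas phase.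

I have the shifts. Now I write the barriers down in the same order of levels, with the optimisation's own level at the head. The step has a barrier that comes to 6.2 kcal/mol in electronic energy above the separated molecules at B3LYP-D3(BJ)/def2-SVP in the gas phase. Next stands a barrier that comes to 13.2 kcal/mol in electronic energy above the separated molecules at B3LYP/def2-SVP//B3LYP-D3(BJ)/def2-SVP in the gas phase. Then I note a barrier that comes to 9.2 kcal/mol in electronic energy above the separated molecules at B3LYP-D3(BJ)/def2-TZVP//B3LYP-D3(BJ)/def2-SVP in the gas phase. The calculation arrives at a barrier that comes to 6.7 kcal/mol in electronic energy above the separated molecules at PBE0-D3(BJ)/def2-SVP//B3LYP-D3(BJ)/def2-SVP in the gas phase. I close this list with a barrier that comes to 10.8 kcal/mol in electronic energy above the separated molecules at ωB97X-D/6-311+G(d,p)//B3LYP-D3(BJ)/def2-SVP in the gas phase.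

Now the reaction energies, in the same order. I start with a -38.1 kcal/mol reaction energy in electronic energy between the separate, relaxed molecules of the two sides at B3LYP-D3(BJ)/def2-SVP in the gas phase. Beside it I place a -31.4 kcal/mol reaction energy in electronic energy between the separate, relaxed molecules of the two sides at B3LYP/def2-SVP//B3LYP-D3(BJ)/def2-SVP in the gas phase. Then I note a -32.3 kcal/mol reaction energy in electronic energy between the separate, relaxed molecules of the two sides at B3LYP-D3(BJ)/def2-TZVP//B3LYP-D3(BJ)/def2-SVP in the gas phase. The next entry is a -44.6 kcal/mol reaction energy in electronic energy between the separate, relaxed molecules of the two sides at PBE0-D3(BJ)/def2-SVP//B3LYP-D3(BJ)/def2-SVP in the gas phase. My list ends with a -40.2 kcal/mol reaction energy in electronic energy between the separate, relaxed molecules of the two sides at ωB97X-D/6-311+G(d,p)//B3LYP-D3(BJ)/def2-SVP in the gas phase.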